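A student asks: this ether can rearrange through a chair or through a boat, so how high is each barrier, and what separates the two saddle points?

Let us begin with the molecule itself, `O=[N+]([O-])c1ccc(/[CH:8]=[CH:5]/[CH2:6][O:2][CH:1]=[CH2:7])cc1`, and read it slowly. A benzene ring carries a nitro group and, para to it, the alkene carbon C8. C8 is double-bonded to C5, and the drawing makes that double bond trans. C5 is joined to the methylene carbon C6, C6 to the ether oxygen O2 and O2 to C1, and C1 is double-bonded to the terminal methylene carbon C7. Of the atoms in this chain, C8 alone bears a substituent, the nitrophenyl ring. Count along the chain and you pass six atoms: C7, C1, O2, C6, C5, C8. The two ends can reach each other, so a ring can close.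

The reaction as drawn is `O=[N+]([O-])c1ccc(/[CH:8]=[CH:5]/[CH2:6][O:2][CH:1]=[CH2:7])cc1>>O=[N+]([O-])c1ccc([C@@H:8]([CH2:7][CH:1]=[O:2])[CH:5]=[CH2:6])cc1`. C7-C8 forms and O2-C6 breaks. Along with them, C1-O2 rises to a double bond, C6-C5 rises to a double bond, C7-C1 drops to a single bond and C5-C8 drops to a single bond. C8 ends up carrying four different groups.

Where is the fork, then? Both paths make and break exactly these bonds, and they differ by name: one goes through a boat, the other through a chair. At the saddle point the six reacting atoms lie roughly as in the boat or the chair form of cyclohexane. As drawn, the boat path ends at `[CH2:6]=[CH:5][C@H:8]([CH2:7][CH:1]=[O:2])c1ccc([N+](=O)[O-])cc1` and the chair path at `[CH2:6]=[CH:5][C@@H:8]([CH2:7][CH:1]=[O:2])c1ccc([N+](=O)[O-])cc1`, two products that are mirror images. The ether is achiral, so each path gives both equally, and the configuration drawn at C8 is arbitrary.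

From the structures alone, what would one expect? The forecaster reasoned that the chair would let the six atoms stay staggered along the forming and breaking bonds. It reasoned that the boat would force an eclipsed arrangement, with extra repulsion between the two allylic fragments. The forecaster thought that the aryl group on C8 would sit pseudoequatorial in the chair and would meet closer contact or eclipsing in the boat. It judged that the remote nitro group should act on both paths equally. The forecaster expected that the chair path would have the lower barrier, and it also guessed the size of the gap between the two.

Here the level is ωB97M-V/def2-TZVP//B3LYP-D3(BJ)/def2-SVP in the gas phase, energies are told in electronic energy and a barrier is measured from the reactant at its lowest located minimum, save where something else is named. Concerning the two barriers, the blind forecast that the chair path would have the lower barrier holds: the barrier in electronic energy above the reactant at its lowest located minimum at ωB97M-V/def2-TZVP//B3LYP-D3(BJ)/def2-SVP in the gas phase on the chair path, 34.2 kcal/mol, is lower than that on the boat path, 38.6 kcal/mol. The blind forecast of 4.0 kcal/mol for the gap by which the chair path would lie below the other, both barriers taken in electronic energy above the reactant at its lowest located minimum at ωB97M-V/def2-TZVP//B3LYP-D3(BJ)/def2-SVP in the gas phase, came out 0.4 kcal/mol too small, which counts as a hit.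

Now let us walk along each path. By bond order is meant the Wiberg bond order in the IAO basis, at B3LYP-D3(BJ)/def2-SVP. Look at where each saddle point stands on its way from reactant to product: the transition state is central in both paths. Take the boat path, where O2-C6 has made 65% of its change in bond order at the boat transition state, and O2-C6 is further along than C7-C8 at the boat transition state. Over on the chair path, O2-C6 has made 60% of its change in bond order at the chair transition state, and at the chair transition state, C7-C8 is less advanced than O2-C6.

Now the verdict on the two rival saddle points: the chair path is favoured over the boat path, of the paths computed, and the barrier in electronic energy above the reactant at its lowest located minimum at ωB97M-V/def2-TZVP//B3LYP-D3(BJ)/def2-SVP in the gas phase of the chair path lies 4.4 kcal/mol below that of the boat path.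

What sets the two saddle points apart? Begin with the progress of the bonds: the two paths are about the same in the mean share of their change in bond order that the two forming and breaking bonds have made and the share of its change in bond order that C7-C8 has made, all at the transition state. Another measure to set beside it is synchronicity: the synchronicity at the boat transition state, 0.60, is smaller than that at the chair transition state, 0.67. Next, the overall energy change of each path: the reaction energy in electronic energy between the reactant and the product, each at its lowest located minimum at ωB97M-V/def2-TZVP//B3LYP-D3(BJ)/def2-SVP in the gas phase on the boat path, -14.3 kcal/mol, and that on the chair path, -14.3 kcal/mol, are about the same. At the level of the geometries, the barrier in electronic energy above the reactant at its lowest located minimum at B3LYP-D3(BJ)/def2-SVP in the gas phase on the boat path, 32.2 kcal/mol, is higher than that on the chair path, 29.0 kcal/mol.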